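`CC[C@@:1]1(c2ccc(Cl)cc2)[CH2:6][C:3](=O)[O:2]1`

The labels C1, O2, C3 and C6 mark the bonds to be broken and made in `CC[C@@:1]1(c2ccc(Cl)cc2)[CH2:6][C:3](=O)[O:2]1>>CC[C:1](c1ccc(Cl)cc1)=[O:2].O=[C:3]=[CH2:6]`. The step drawn here, read from left to right, is a [2+2] cycloreversion of a beta-lactone to a ketene and a carbonyl compound.

The left side is one molecule, a lactone built on a four-membered ring. The ring atoms run C1, O2, C3, C6 and back to C1. O2 is the ring oxygen, bonded by single bonds to C1 and C3. C3 is the carbonyl carbon of the lactone. C1 is a stereocentre as drawn and carries an ethyl group and a para-chlorophenyl group. C6 is a methylene carbon with two hydrogens. The right side is two molecules. One is the aryl ketone `CC[C:1](=[O:2])c1ccc(Cl)cc1`, which holds C1 and O2. The other is ketene, `[CH2:6]=[C:3]=O`, which holds C3 and C6.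

Two bonds break, C6-C1 and O2-C3, and each of them is a bond of the ring. The atoms C1 and O2 stay joined as C1-O2 rises to a double bond, the carbonyl group of the ketone, and O2 ends as its oxygen. C6-C3 rises to a double bond, the carbon-carbon double bond of ketene. C3 is now the central carbon of ketene, and C6 is its methylene end. C1 is the carbonyl carbon of the ketone, and the stereocentre of the left side is gone.

Everything here is at B3LYP-D3(BJ)/def2-SVP in the gas phase, the geometries and harmonic frequencies too; the two reaction energies told here are taken between the separate, relaxed molecules of the two sides, as the product side's energy less the reactant side's; in this class one molecule becomes two. This step has an electronic reaction energy of 25.5 kcal/mol; with zero-point energy it stands at 20.7 kcal/mol: a correction of -4.8 kcal/mol. Every vibration keeps some energy even at absolute zero, its zero-point energy; where one molecule splits, some of its vibrations turn into translation and rotation of the two parts, which takes from the product side's zero-point energy. Whatever the class, over 8,144 computed steps in which one molecule becomes two, the largest with 24 non-hydrogen atoms, the corrections have their median at -3.8 kcal/mol; -5.0 kcal/mol to -2.4 kcal/mol holds four in five; for a step whose class is not counted, that gives: electronic reaction energy less 3.8 kcal/mol, margin 1.4 kcal/mol. Narrowed to this class (167 counted steps) the median correction is -5.1 kcal/mol and four in five fall between -5.8 kcal/mol and -4.6 kcal/mol; the step told here stands inside that range. For a further step of the class: take 5.1 kcal/mol off its electronic reaction energy to obtain the one with zero-point energy; margin 0.7 kcal/mol, as far as that range reaches from the median; both margins are on the correction between the two kinds of energy, neither on the level's own error. The coarser rule, worked on this step, gives 21.7 kcal/mol where the calculation has 20.7 kcal/mol: 1.0 kcal/mol apart, inside the coarser rule's margin of 1.4 kcal/mol. By the class's median, 25.5 kcal/mol less 5.1 kcal/mol, the estimate for this step is 20.4 kcal/mol: a gap of 0.3 kcal/mol to the computed 20.7 kcal/mol, inside the class's margin of 0.7 kcal/mol; on this step the class's rule is the closer of the two.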